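What can be read off the drawing before any number is asked for? The reactant `CN(N)[c:6]1[nH][cH:8][cH:4][n:7]1` is a five-membered ring of three carbons and two nitrogens. C6 sits between the two ring nitrogens and carries the methylhydrazinyl group. One of its ring neighbours is N7, the other is the nitrogen that bears a hydrogen. C8 is bonded to that same nitrogen and to C4, and both C8 and C4 carry only a hydrogen. In the product `CN(N)[C:6]12N[CH:8]1[CH:4]=[N:7]2` a new bond C6-C8 forms across the ring. It closes a three-membered ring of C6, C8 and the nitrogen with the hydrogen, joined to a four-membered ring of C6, C8, C4 and N7. As drawn, C8-C4 drops to a single bond, C4-N7 rises to a double bond, and C6-N7 drops to a single bond.

What would one make of this from the structures alone? The forecaster reasoned that the step gives up the stabilization of the conjugated ring and builds two small rings in its place. It reasoned that the substituent on C6 could soften that loss but should not make up for it. The barrier was therefore expected to be paid for by distorting the ring ahead of any return from the new bond. The forecaster thought that a product lying so high should pull the transition state toward itself, so it expected a late one. The forecaster argued that only one bond forms and that the electronic rearrangement would go along with it, so a single stage was expected.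

What has to be fixed before any figure can be weighed? On the energies, energies are given in electronic energy at B3LYP-D3(BJ)/def2-SVP in the gas phase, unless something else is named, and a barrier is counted from the minimum at the reactant end of the path. On the bonds, bond orders are Wiberg bond orders in the IAO basis and charges are IAO charges.

Now to the path, with an eye on the two carbons that are to be joined. The calculation gives a point on the way up: at 27% of the stretch of the path in which the bonds change the electronic energy at B3LYP-D3(BJ)/def2-SVP in the gas phase is 93.8 kcal/mol above the minimum at the reactant end of the path, with C6-C8 at 1.80 Å (bond order 0.34).

How high is the top? The calculation gives a barrier of 95.7 kcal/mol in electronic energy above the minimum at the reactant end of the path at B3LYP-D3(BJ)/def2-SVP in the gas phase. Beside it stands a barrier of 90.2 kcal/mol in electronic energy above the minimum at the reactant end of the path at ωB97M-V/def2-TZVP//B3LYP-D3(BJ)/def2-SVP in the gas phase. On the height: the blind forecast of 72.0 kcal/mol for the barrier in electronic energy above the minimum at the reactant end of the path at B3LYP-D3(BJ)/def2-SVP in the gas phase came out 23.7 kcal/mol too low.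

Where on the path does that top lie? According to the calculation, the transition state lies at 46% of the stretch of the path in which the bonds change. On its position: the blind forecast that the transition state would be late does not hold: judged by how far the bond changes have come, the transition state is central.

What do the same two carbons look like at the product end of the stretch? There the calculation shows that at 98% of the stretch of the path in which the bonds change the electronic energy at B3LYP-D3(BJ)/def2-SVP in the gas phase is 89.9 kcal/mol above the minimum at the reactant end of the path, with C6-C8 at 1.52 Å (bond order 0.86).

One question is left, that of the shape of the path: the blind forecast that the path would run in one stage holds: the path has a single stage.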